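Start with the groups in `C[C:2](=[CH2:3])[C-:8](c1ccoc1)[N+:5](C)=[CH2:6]>>C[C:2]1=[C:8](c2ccoc2)[N:5](C)[CH2:6][CH2:3]1`. C3 and C6 are methylene ends, each bearing two hydrogens. C3 is doubly bonded to C2, and C2 carries a methyl group. C6 is doubly bonded to N5, and N5 carries a methyl group and a formal positive charge. C8 stands between C2 and N5, carries a formal negative charge and bears a furan ring.

What has to change between the two sides? C6-C3 forms, so the chain closes to a five-membered ring of C2, C8, N5, C6 and C3. As drawn, C2-C3 drops to a single bond, N5-C6 drops to a single bond and C8-C2 rises to a double bond. The formal charges on C8 and N5 are gone in the product, `CC1=C(c2ccoc2)N(C)CC1`. As drawn, from left to right, this step is a 1,5-electrocyclisation of a C-vinyl azomethine ylide.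

How high is the saddle point between these two structures, and how far does that number differ from level to level? The saddle point and the minima on both sides were optimised at B3LYP-D3(BJ)/def2-SVP in the gas phase; every other level is a single point on those geometries. The setting, unless another is named: electronic energy, B3LYP-D3(BJ)/def2-SVP, the gas phase, with a barrier measured from the reactant at its lowest located minimum.

What barrier does each level give? For this ring closure, the calculation finds a barrier of 9.2 kcal/mol at B3LYP-D3(BJ)/def2-SVP in the gas phase, in electronic energy, above the reactant at its lowest located minimum. The first single point assigns the step a barrier of 9.4 kcal/mol at B3LYP/6-31G(d)//B3LYP-D3(BJ)/def2-SVP in the gas phase, in electronic energy, above the reactant at its lowest located minimum. The second assigns it a barrier of 9.2 kcal/mol at B3LYP-D3(BJ)/6-31G(d)//B3LYP-D3(BJ)/def2-SVP in the gas phase, in electronic energy, above the reactant at its lowest located minimum. A third single point brings a barrier of 9.3 kcal/mol at M06-2X/6-31G(d)//B3LYP-D3(BJ)/def2-SVP in the gas phase, in electronic energy, above the reactant at its lowest located minimum. The fourth brings a barrier of 9.0 kcal/mol at PBE0-D3(BJ)/def2-TZVP//B3LYP-D3(BJ)/def2-SVP in the gas phase, in electronic energy, above the reactant at its lowest located minimum.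

What reaction energy goes with each level, now that the ring stands closed? The optimised structures themselves have a reaction energy of -44.0 kcal/mol at B3LYP-D3(BJ)/def2-SVP in the gas phase, in electronic energy, between the reactant and the product, each at its lowest located minimum. The first single point assigns the step a reaction energy of -47.0 kcal/mol at B3LYP/6-31G(d)//B3LYP-D3(BJ)/def2-SVP in the gas phase, in electronic energy, between the reactant and the product, each at its lowest located minimum. The second assigns it a reaction energy of -46.0 kcal/mol at B3LYP-D3(BJ)/6-31G(d)//B3LYP-D3(BJ)/def2-SVP in the gas phase, in electronic energy, between the reactant and the product, each at its lowest located minimum. The third brings a reaction energy of -51.0 kcal/mol at M06-2X/6-31G(d)//B3LYP-D3(BJ)/def2-SVP in the gas phase, in electronic energy, between the reactant and the product, each at its lowest located minimum. The fourth brings a reaction energy of -47.8 kcal/mol at PBE0-D3(BJ)/def2-TZVP//B3LYP-D3(BJ)/def2-SVP in the gas phase, in electronic energy, between the reactant and the product, each at its lowest located minimum.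

How far does each single-point barrier stand from the one at the level of the optimisation? For the first single point, with B3LYP-D3(BJ)/def2-SVP as the reference, B3LYP/6-31G(d)//B3LYP-D3(BJ)/def2-SVP moves the barrier, counted from the reactant at its lowest located minimum, by no more than 0.2 kcal/mol, in electronic energy in the gas phase: the two values count as about the same. For the second, from B3LYP-D3(BJ)/def2-SVP to B3LYP-D3(BJ)/6-31G(d)//B3LYP-D3(BJ)/def2-SVP the barrier, counted from the reactant at its lowest located minimum, moves by 0.0 kcal/mol: the two values count as about the same; both barriers are in electronic energy in the gas phase. For the third, with B3LYP-D3(BJ)/def2-SVP as the reference, M06-2X/6-31G(d)//B3LYP-D3(BJ)/def2-SVP moves the barrier, counted from the reactant at its lowest located minimum, by no more than 0.1 kcal/mol, in electronic energy in the gas phase: the two values count as about the same. For the fourth, with B3LYP-D3(BJ)/def2-SVP as the reference, PBE0-D3(BJ)/def2-TZVP//B3LYP-D3(BJ)/def2-SVP moves the barrier, counted from the reactant at its lowest located minimum, by no more than 0.2 kcal/mol, in electronic energy in the gas phase: the two values count as about the same.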